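The bonds to be made and broken are named by the atom labels of the reaction as drawn: `C[C:9]#[N+:2][S-:7].COC[C:3](c1ncco1)=[O:8]>>COC[C@@:3]1(c2ncco2)[C:9](C)=[N:2][S:7][O:8]1`. The step drawn here, read from left to right, is a 1,3-dipolar cycloaddition of a nitrile sulfide to a carbonyl group. This way round is one of two ways in which these two partners could add; calculation alone does not settle which way such partners take in an experiment. The left side holds two molecules. In the nitrile sulfide, a methyl group stands on C9, C9 is triply bonded to N2, and N2 is bonded to S7; N2 carries a formal positive charge and S7 a formal negative charge. The second molecule is a ketone: its carbonyl carbon C3, double-bonded to O8, bears a methoxymethyl group and an oxazole ring, attached through the ring carbon between the ring nitrogen and the ring oxygen. The right side holds one molecule, with no formal charges. Two bonds form: C9-C3 joins the nitrile carbon to the carbonyl carbon, and S7-O8 joins the sulfur to the carbonyl oxygen. C3-O8 drops to a single bond, and C9-N2, triple in the nitrile sulfide, is a double bond in the product. The new ring has five members: one oxygen, one sulfur, one nitrogen and two carbons. C3 now bears four different groups, and the product is drawn with one defined configuration at this centre. A reaction energy is the difference between the separate, relaxed molecules of the two sides; only the level of the energy changes: the geometries are those of B3LYP-D3(BJ)/def2-SVP; the energies are electronic, in the gas phase. For this step the calculation gives a reaction energy of -5.0 kcal/mol at B3LYP/def2-SVP and of -15.0 kcal/mol at B3LYP-D3(BJ)/def2-SVP: a shift of -10.0 kcal/mol. Within the class, over 63 counted steps, shifts run from -9.4 kcal/mol to -5.6 kcal/mol in eight cases of ten, with a median of -7.3 kcal/mol; not among those counted, this step lies under that span. For a further step of this class, its reaction energy at B3LYP/def2-SVP less 7.3 kcal/mol stands for the one at B3LYP-D3(BJ)/def2-SVP, give or take 2.1 kcal/mol (how far the span above reaches from its median); the margin tells how well the one level can stand in for the other in this class, not how accurate either is. On this step: -5.0 kcal/mol less 7.3 kcal/mol gives -12.3 kcal/mol; the calculation at B3LYP-D3(BJ)/def2-SVP has -15.0 kcal/mol, 2.7 kcal/mol away, outside the margin. On the same geometries the more reliable ωB97M-V/def2-TZVP gives this step a reaction energy of -25.3 kcal/mol.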